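`CO/[CH:2]=[C:7](C)/[CH:3]=[CH:1]\[CH3:8]`

Methoxy group on C2, methyl group on C7 right next to it, and at the other end of the chain C8, a methyl carbon that carries H8 and is bonded to C1. C3 and C1 each carry one hydrogen and nothing else. The step as drawn: `CO/[CH:2]=[C:7](C)/[CH:3]=[CH:1]\[CH3:8]>>CO[CH2:2]/[C:7](C)=[CH:3]\[CH:1]=[CH2:8]`

Reading across the arrow, H8 starts on C8 and ends on C2, the carbon with the methoxy group. So C2-H8 forms and C8-H8 breaks. The double bonds change places as well: C8-C1 rises to a double bond, C3-C7 rises to a double bond, C1-C3 drops to a single bond and C7-C2 drops to a single bond. In the product C8 is a methylene end, and C2 carries two hydrogens plus the methoxy group. The methyl group stays on C7.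

As drawn, from left to right, this step is a [1,5]-sigmatropic hydrogen shift.

The saddle point and the minima on both sides were optimised at B3LYP-D3(BJ)/def2-SVP, and every other level in these notes is a single point on those geometries. Open questions for later me: how high is the barrier at the geometry's own level, what do the other levels give for this one saddle point, and what reaction energy comes with each? I'll keep one order of levels throughout, so that I can read across.

The level is B3LYP-D3(BJ)/def2-SVP in the gas phase, the energies are given in electronic energy and a barrier is counted from the reactant at its lowest located minimum, unless something else is named. For the geometry's own level, the calculation gives a barrier that comes to 34.9 kcal/mol above the reactant at its lowest located minimum, in electronic energy at B3LYP-D3(BJ)/def2-SVP in the gas phase. Next in line is a barrier that comes to 36.0 kcal/mol above the reactant at its lowest located minimum, in electronic energy at B3LYP/def2-SVP//B3LYP-D3(BJ)/def2-SVP in the gas phase. Another functional on the same basis set gives a barrier that comes to 33.6 kcal/mol above the reactant at its lowest located minimum, in electronic energy at PBE0-D3(BJ)/def2-SVP//B3LYP-D3(BJ)/def2-SVP in the gas phase. The last single point, with its own basis set, has a barrier that comes to 37.3 kcal/mol above the reactant at its lowest located minimum, in electronic energy at M06-2X/6-311+G(d,p)//B3LYP-D3(BJ)/def2-SVP in the gas phase.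

Now the reaction energies, in the same order. The geometry's own level comes with a reaction energy of 3.3 kcal/mol between the reactant and the product, each at its lowest located minimum, in electronic energy at B3LYP-D3(BJ)/def2-SVP in the gas phase. Then there is a reaction energy of 4.1 kcal/mol between the reactant and the product, each at its lowest located minimum, in electronic energy at B3LYP/def2-SVP//B3LYP-D3(BJ)/def2-SVP in the gas phase. The third entry in my notes is a reaction energy of 4.0 kcal/mol between the reactant and the product, each at its lowest located minimum, in electronic energy at PBE0-D3(BJ)/def2-SVP//B3LYP-D3(BJ)/def2-SVP in the gas phase. The last level has a reaction energy of 1.5 kcal/mol between the reactant and the product, each at its lowest located minimum, in electronic energy at M06-2X/6-311+G(d,p)//B3LYP-D3(BJ)/def2-SVP in the gas phase.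

Back to the barrier: what is the gap between each single point and the geometry's own level?

Going from B3LYP-D3(BJ)/def2-SVP to B3LYP/def2-SVP//B3LYP-D3(BJ)/def2-SVP, in electronic energy in the gas phase, raises the barrier, counted from the reactant at its lowest located minimum, by 1.1 kcal/mol. For the next level in my order, going from B3LYP-D3(BJ)/def2-SVP to PBE0-D3(BJ)/def2-SVP//B3LYP-D3(BJ)/def2-SVP, in electronic energy in the gas phase, lowers the barrier, counted from the reactant at its lowest located minimum, by 1.3 kcal/mol. And for the last one, going from B3LYP-D3(BJ)/def2-SVP to M06-2X/6-311+G(d,p)//B3LYP-D3(BJ)/def2-SVP, in electronic energy in the gas phase, raises the barrier, counted from the reactant at its lowest located minimum, by 2.4 kcal/mol.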